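The one bond that has to be made in `COC(OC)[C-:6]([CH:9]=[CH2:4])[N+:7](C)=[CH2:1]>>COC(OC)[C:6]1=[CH:9][CH2:4][CH2:1][N:7]1C` is C1-C4, and no connection between two atoms is lost. The step drawn here, read from left to right, is a 1,5-electrocyclisation of a C-vinyl azomethine ylide. The reactant `[CH2:4]=[CH:9][C-:6](C(OC)OC)[N+:7](=[CH2:1])C` carries two formal charges on neighbouring atoms: the negative charge is drawn on C6 and the positive charge on N7. N7 bears a methyl group and is doubly bonded to C1, a methylene end with two hydrogens. C6 bears the dimethoxymethyl group, whose carbon has two methoxy groups and one hydrogen, and C6 is also singly bonded to C9. C9 has one hydrogen and is doubly bonded to C4, the methylene end of the vinyl group. The product `COC(OC)[C:6]1=[CH:9][CH2:4][CH2:1][N:7]1C` is an uncharged molecule with a five-membered ring of four carbons and one nitrogen. Its ring runs from N7 through C1, C4, C9 and C6 and back to N7. N7-C1 drops to a single bond, and C9-C4 drops to a single bond. C6-C9 rises to a double bond, which places the ring's double bond at the carbon that bears both N7 and the dimethoxymethyl group. N7 is bonded to three carbons, and C1 and C4 each have two hydrogens. A reaction energy is the difference between the reactant and the product, each at its lowest located minimum; the energies are electronic, in the gas phase; only the level of the energy changes: the geometries are those of B3LYP-D3(BJ)/def2-SVP. The reaction energy of this step is -38.7 kcal/mol at B3LYP-D3(BJ)/def2-SVP, -36.5 kcal/mol at B3LYP-D3(BJ)/def2-TZVP: the reaction energy shifts by +2.2 kcal/mol. In this class, with 124 steps counted, the shift has a median of +2.9 kcal/mol, eight of ten from +2.3 kcal/mol to +3.9 kcal/mol; this step, one of those counted, lies under that span. For a further step in this class, the reaction energy at B3LYP-D3(BJ)/def2-TZVP is estimated as the one at B3LYP-D3(BJ)/def2-SVP plus 2.9 kcal/mol, give or take 1.0 kcal/mol (how far the span above reaches from its median); the margin is on the shift between the two levels alone, not on how accurate either level is. For this step the rule yields -38.7 kcal/mol plus 2.9 kcal/mol, that is -35.8 kcal/mol, against -36.5 kcal/mol at B3LYP-D3(BJ)/def2-TZVP; the difference, 0.7 kcal/mol, is inside the margin; a step beyond the span's end nearer the median can still lie inside the margin, which is the span's longer side.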